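As drawn, `[CH2:1]=[O:9]` carries nothing but two hydrogens on its carbonyl carbon C1, and O9 is the carbonyl oxygen. Its partner `[CH3:5][CH2:3][NH:6]N` is an ethyl group on a hydrazine: the methyl carbon C5 is bonded to the methylene carbon C3, C3 to the nitrogen N6, and N6 bears the hydrogen H6 and a terminal amino group. The products are `[CH3:5][CH2:1][OH:9]` and `[CH2:3]=[N:6]N`. To get there, the methyl group must change hands and so must the hydrogen. C1-C5 forms and O9-H6 forms, while C5-C3 breaks and H6-N6 breaks. C3-N6 rises to a double bond and C1-O9 drops to a single bond. The reacting atoms O9, C1, C5, C3, N6 and H6 close a ring of six atoms at the transition state.

From the structures alone, the forecaster reasoned that passing a saturated carbon between two carbons would be costly. It thought that neither partner carries a group that would ease the migration, and it expected a barrier to suit. The forecaster judged the hydrogen shift to be the cheap part of the event. It therefore expected the hydrogen to go across while the carbon skeleton was still intact, and it expected the methyl migration to come as a second stage. Within that migration, the old carbon-carbon bond was expected to stretch ahead of the making of the new one. The forecaster concluded that a saddle point reached after so much motion should lie late.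

Two conventions are needed for what comes next: by bond order is meant the Wiberg bond order in the IAO basis, and the level is B3LYP-D3(BJ)/def2-SVP in the gas phase and the energies are given in electronic energy, unless something else is named; a barrier is counted from the complex of the two partners. What there is to look at on the way up is the position of the methyl carbon between C3 and C1, and of H6 between N6 and O9. 25% into the stretch of the path in which the bonds change, the electronic energy at B3LYP-D3(BJ)/def2-SVP in the gas phase stands at 44.0 kcal/mol above the complex of the two partners; C1-C5 is 2.43 Å long (bond order 0.11), O9-H6 is 1.72 Å long (0.07), C5-C3 is 2.00 Å long (0.77), H6-N6 is 1.02 Å long (0.83).

The next matter is the top of the profile and its place. According to the calculation, the transition state comes at 54% of the stretch of the path in which the bonds change. For the height, the optimised path shows a 61.3 kcal/mol barrier in electronic energy above the complex of the two partners at B3LYP-D3(BJ)/def2-SVP in the gas phase. A single-point refinement on the same geometry yields a 68.2 kcal/mol barrier in electronic energy above the complex of the two partners at ωB97M-V/def2-TZVP//B3LYP-D3(BJ)/def2-SVP in the gas phase. On the height, the blind forecast of 55.0 kcal/mol for the barrier in electronic energy above the complex of the two partners at B3LYP-D3(BJ)/def2-SVP in the gas phase came out 6.3 kcal/mol too low. As to where the saddle point lies, the blind forecast that the transition state would be late does not hold: judged by how far the bond changes have come, the transition state is central.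

Beyond the saddle point the same four distances are worth inspecting again, with the hydrogen now the atom of interest. 75% into the stretch of the path in which the bonds change, the electronic energy at B3LYP-D3(BJ)/def2-SVP in the gas phase stands at 41.6 kcal/mol above the complex of the two partners; C1-C5 is 1.92 Å long (bond order 0.87), O9-H6 is 1.00 Å long (0.66), C5-C3 is 2.46 Å long (0.06), H6-N6 is 1.49 Å long (0.21).

Do the bonds change as one or in sequence? For the methyl departure against the hydrogen departure, along the path C5-C3 changes before H6-N6. The arrival of the hydrogen at oxygen can be set against the same carbon-carbon bond: along the path O9-H6 lags behind C5-C3. The forecast that the hydrogen would go across while the carbon skeleton was still intact therefore does not hold. The blind forecast that the path would run in two stages does not hold: the path runs in one stage. There remains the pair of carbon-carbon bonds. The forecast that C5-C3 would change before C1-C5 along the path has the numbers leaning in its favour: the bond orders put C5-C3 ahead, though not by enough on every measure for a firm call.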